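Where along its path does the saddle point of `O=[N+]([O-])c1ccc(-[n:8]2[c:1](=O)[o:3][c:6](-c3ccccc3)[n:9]2)cc1>>O=[C:1]=[O:3].O=[N+]([O-])c1ccc([N-:8][N+:9]#[C:6]c2ccccc2)cc1` lie, and does this step stand with its class?

Start with the bonds. Two have to break, C6-O3 and N8-C1, and no bond has to be made between atoms that were apart. Two bonds that stay change their order: C1-O3, single in the ring, rises to a double bond, and C6-N9, double in the ring, rises to a triple bond. The step drawn here, read from left to right, is a loss of carbon dioxide from a 1,3,4-oxadiazol-2(3H)-one to a nitrile imine.

Now walk round the five-membered ring of the reactant, `O=[c:1]1[o:3][c:6](-c2ccccc2)[n:9][n:8]1-c1ccc([N+](=O)[O-])cc1`. N8 is joined to C1, C1 to O3, O3 to C6, C6 to N9, and N9 back to N8. The two bonds that break have no atom in common, and C1-O3 stands between them in the ring.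

Next, read what each ring atom bears. C1 carries a carbonyl oxygen outside the ring, so it is bonded to N8, to O3 and to that oxygen. C6 carries a phenyl group and is bonded to O3 and to N9. N8 carries an aryl ring, a benzene ring with a nitro group para to N8. O3 has C1 and C6 as its two neighbours, and N9 has N8 and C6 as its two neighbours; neither bears a group. The aryl ring and the phenyl group sit on ring atoms that are not neighbours, with N9 between them.

Take out C6-O3 and N8-C1 and the ring opens into two fragments. Of the five ring atoms, C1 and O3 go off in carbon dioxide, `O=[C:1]=[O:3]`, where C1 stands in the middle and carries both oxygens. N8, N9 and C6 stay joined as a chain in the nitrile imine, `O=[N+]([O-])c1ccc([N-:8][N+:9]#[C:6]c2ccccc2)cc1`. There C6 carries the phenyl group and N8 carries the nitrophenyl ring, as they did in the reactant. The formal charges on this chain are drawn as minus on N8 and plus on N9.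

How far a bond has come means the share that it has made of its change in Wiberg bond order between the path's two ends; energies are electronic, at B3LYP-D3(BJ)/def2-SVP, in the gas phase, counted from the minimum at the reactant end of the path. The step has a barrier of 52.3 kcal/mol and a reaction energy of +34.3 kcal/mol. The saddle point has C6-O3 at 2.26 Å (bond order 0.16) and N8-C1 at 1.80 Å (bond order 0.50). The 44 steps of its class, computed alike, have a median of 70% for how far the two breaking bonds have come at the saddle point, and eight of ten lie between 68% and 70%; here it is 70% on the mean: this step lies at the upper edge of that span, within a point of its end. These steps split at their median reaction energy, +37.1 kcal/mol: the less uphill half has its saddle points at a median of 70%, the other half at 70%: within a point of each other: in this class the two halves do not part; this step is of the less uphill half. Its class beside two others computed alike, in the order of their median reaction energies; each gives that median and the median of how far the bonds have come at the saddle points: 47 steps of the kind a 1,3-dipolar cycloaddition of a nitrile ylide to an alkyne: -91.4 kcal/mol, 16%; 32 steps of the kind a cycloreversion of a primary ozonide to a carbonyl oxide and a carbonyl compound: -10.1 kcal/mol, 54%; this step's own class, 44 steps: +37.1 kcal/mol, 70%. Over the steps of this step's class the bond in C6-O3's place is the further along at the saddle point in 98 of every 100, the one in N8-C1's place in 0; in 2 the two are level or no call can be made; in this step C6-O3 is the further along. Within 2 points of the median of this step's class: there lie eight of ten or more of its steps, and so much a next step of the class has to allow for.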